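What can be read off the drawing before any energy is asked for? In `CC(=O)/[CH:7]=[CH:8]/[O:6][CH2:2]/[CH:9]=[CH:4]/C` the oxygen O6 links two fragments. On one side stands the methylene C2, followed by C9 and C4, and C4 carries a methyl group. On the other side stands C8, joined to C7, and C7 carries an acetyl group. To reach `CC(=O)[C@H:7]([C@H:4](C)[CH:9]=[CH2:2])[CH:8]=[O:6]`, C7-C4 forms and O6-C2 breaks. C8-O6 rises to a double bond and C2-C9 rises to a double bond, while C7-C8 drops to a single bond and C9-C4 drops to a single bond. The reacting atoms make a ring of six at the transition state, a boat, with the acetyl carbonyl s-cis to the reacting C7-C8 double bond. In the product a formyl and an acetyl group share C7.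

What would one expect from this alone? The forecaster reasoned that oxygen, alkene and ketone form one conjugated chain in the reactant, and that this chain would be lost once C7 becomes tetrahedral. It reasoned that this should steady the reactant and trim the energy released, so the step was expected to stay clearly downhill. For the height, the forecaster thought that the polarised alkene would help bond making at C7 somewhat along a chair path. The boat was expected to cost extra through eclipsing and a flagpole contact at the methyl group on C4 (the latter a mistake, since the boat's flagpole positions are on C8 and C9), and the s-cis acetyl group should add a further penalty.

Which convention has to be fixed before a height is quoted? Here barriers are counted from the reactant at its lowest located minimum; unless something else is named they are given in electronic energy, in the gas phase, at ωB97M-V/def2-TZVP//B3LYP-D3(BJ)/def2-SVP. For the saddle point the calculation finds a barrier in electronic energy above the reactant at its lowest located minimum at ωB97M-V/def2-TZVP//B3LYP-D3(BJ)/def2-SVP in the gas phase that comes to 36.1 kcal/mol. On that height, the blind forecast of 33.0 kcal/mol for the barrier in electronic energy above the reactant at its lowest located minimum at ωB97M-V/def2-TZVP//B3LYP-D3(BJ)/def2-SVP in the gas phase lies 3.1 kcal/mol under the calculated value. The two sides of the step are separated by a -9.0 kcal/mol reaction energy in electronic energy between the separate, relaxed molecules of the two sides at ωB97M-V/def2-TZVP//B3LYP-D3(BJ)/def2-SVP in the gas phase. The blind forecast of -17.0 kcal/mol for the reaction energy in electronic energy between the separate, relaxed molecules of the two sides at ωB97M-V/def2-TZVP//B3LYP-D3(BJ)/def2-SVP in the gas phase lies 8.0 kcal/mol under the calculated value.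

What does the same saddle point look like in other kinds of energy? With the vibrations' ground level counted in, going from electronic energy to electronic energy with zero-point energy at B3LYP-D3(BJ)/def2-SVP in the gas phase lowers the barrier, counted from the reactant at its lowest located minimum, by 1.8 kcal/mol. With the thermal terms counted in as well, going from electronic energy to enthalpy at B3LYP-D3(BJ)/def2-SVP in the gas phase lowers the barrier, counted from the reactant at its lowest located minimum, by 2.1 kcal/mol. With harmonic entropy included, going from electronic energy to free energy (harmonic, 1 atm) at B3LYP-D3(BJ)/def2-SVP in the gas phase moves the barrier, counted from the reactant at its lowest located minimum, by 0.9 kcal/mol, which counts as about the same. How far can soft vibrations be trusted as harmonic? The treatment after Grimme places each vibration's entropy between that of a harmonic oscillator and that of a free rotor, closer to the rotor the softer the vibration, while zero-point energy and enthalpy stay harmonic. Treated so, the step has a barrier in free energy (low modes after Grimme, 1 atm) above the reactant at its lowest located minimum at ωB97M-V/def2-TZVP//B3LYP-D3(BJ)/def2-SVP in the gas phase that comes to 34.9 kcal/mol. What remains to be known is the standard state, and there the harmonic treatment yields a barrier in free energy (harmonic, 1 M) above the reactant at its lowest located minimum at ωB97M-V/def2-TZVP//B3LYP-D3(BJ)/def2-SVP in the gas phase that comes to 35.2 kcal/mol.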